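In `C[C@@H:6](C#N)[O:4][CH3:7]` the carbon C6 carries four different neighbours: a methyl group, a cyano group, the hydrogen H6 and the ether oxygen O4. On the other side of O4 sits the methyl carbon C7, which bears H7 and two further hydrogens. H6 and H7 thus stand on the two carbons that flank the same oxygen. The products are `[CH2:7]=[O+:4][C:6](C)=C=[N-]` and `[H][H]`, so the molecule gives up one hydrogen from each of these carbons. Read off the drawn structures, C6-H6 breaks, C7-H7 breaks, and H7-H6 forms as the bond of the departing hydrogen molecule. C7-O4 rises to a double bond, and O4 is then drawn with a positive formal charge. The nitrogen of the former cyano group is drawn with a negative formal charge at the end of a cumulated pair of double bonds that starts at C6. The heavy-atom fragment therefore carries both formal charges and is neutral overall. At the saddle point the reacting atoms H7, C7, O4, C6 and H6 form a ring of five atoms.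

Two carbon-hydrogen bonds are given up in the same step, and one hydrogen-hydrogen bond is made. How high is the barrier of such a step, and how much does the number move when the level is changed while the structures stay as optimised? An energy needs its convention stated beforehand: the level is B3LYP-D3(BJ)/def2-SVP in the gas phase and the energies are given in electronic energy, unless something else is named; a barrier is counted from the minimum at the reactant end of the path. For this elimination the calculation gives a barrier in electronic energy above the minimum at the reactant end of the path at B3LYP-D3(BJ)/def2-SVP in the gas phase that comes to 74.1 kcal/mol. Leaving out the dispersion term, the calculation gives a barrier in electronic energy above the minimum at the reactant end of the path at B3LYP/def2-SVP//B3LYP-D3(BJ)/def2-SVP in the gas phase that comes to 75.5 kcal/mol. The third level changes both the density functional and the basis set, and here the calculation gives a barrier in electronic energy above the minimum at the reactant end of the path at ωB97M-V/def2-TZVP//B3LYP-D3(BJ)/def2-SVP in the gas phase that comes to 84.3 kcal/mol.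

The other end of the path, with the hydrogen molecule released, is the second quantity to ask about. At the geometry's own level the calculation gives a reaction energy of 69.5 kcal/mol in electronic energy between the minima at the two ends of the path at B3LYP-D3(BJ)/def2-SVP in the gas phase. The next level yields a reaction energy of 69.7 kcal/mol in electronic energy between the minima at the two ends of the path at B3LYP/def2-SVP//B3LYP-D3(BJ)/def2-SVP in the gas phase. The third level yields a reaction energy of 80.6 kcal/mol in electronic energy between the minima at the two ends of the path at ωB97M-V/def2-TZVP//B3LYP-D3(BJ)/def2-SVP in the gas phase.

The shifts of the barrier come next, in the same order of levels. According to the calculation, at B3LYP-D3(BJ)/def2-SVP, in electronic energy, the D3(BJ) dispersion term lowers the barrier, counted from the minimum at the reactant end of the path, by 1.4 kcal/mol. According to the calculation, going from B3LYP-D3(BJ)/def2-SVP to ωB97M-V/def2-TZVP//B3LYP-D3(BJ)/def2-SVP, in electronic energy in the gas phase, raises the barrier, counted from the minimum at the reactant end of the path, by 10.2 kcal/mol.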